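Start with what sits on the reacting atoms in `c1coc([C@@H:4]2[CH:6]=[CH:1][S:9]2)c1>>c1coc(/[CH:4]=[CH:6]/[CH:1]=[S:9])c1`: C4 carries one hydrogen and a furan ring, attached through the furan carbon next to the ring oxygen, while C6 and C1 carry one hydrogen each. As drawn, from left to right, this step is a four-electron ring opening of a 2H-thiete. Note for later: the reactant is a four-membered ring of C4, C6, C1 and S9, with sulfur as its one heteroatom. S9 joins C4 and C1 by single bonds, C1-C6 is the ring's double bond, and C4 is its one stereocentre. S9-C4 breaks, and that opens the ring. C1-C6 drops to a single bond. C6-C4 rises to a double bond. S9-C1 rises to a double bond. New in the product: an open-chain thioaldehyde with S9 at its end, bonded to C1 alone, and a C6-C4 double bond drawn trans, with the furan ring on C4 and the thioaldehyde carbon C1 on C6. Both barriers count from the reactant at its lowest located minimum, at B3LYP-D3(BJ)/def2-SVP, with geometries and harmonic frequencies of that level, as an ideal gas at 298.15 K and 1 atm; in this class one molecule passes through the saddle point. From electronic to Gibbs free energy a barrier adds three changes: zero-point energy, thermal enthalpy, and entropy times minus the temperature. This step's barrier is 11.7 kcal/mol in electronic energy and 11.3 kcal/mol in free energy: a correction of -0.4 kcal/mol. The median of the corrections over 106 counted steps of this class is -1.2 kcal/mol; between -1.9 kcal/mol and -0.5 kcal/mol lie four of five; the step told here lies over that range. The class's lesson for a further step: electronic barrier less 1.2 kcal/mol for the barrier in free energy; a margin of 0.7 kcal/mol covered at least four in five counted steps. For this step the median correction gives 10.5 kcal/mol, the computed barrier 11.3 kcal/mol: a gap of 0.8 kcal/mol, outside the margin. B3LYP-D3(BJ)/def2-SVP puts this step's electronic barrier too low: on the same geometries ωB97M-V/def2-TZVP gives 20.2 kcal/mol.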